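Look first at what is drawn. One partner is `C=C=C`, three carbons in a row joined by two double bonds; with labels it reads `C=[C:8]=[CH2:1]`. C8 is the middle carbon, C1 is one methylene end, and the other methylene end carries no label. The second partner is `N=C=O`, with labels `N=[C:3]=[O:7]`. Here C3 sits between a nitrogen that bears one hydrogen and the oxygen O7. The product is `[H]/N=[C:3]1/[O:7][C:8](=C)[CH2:1]1`, a ring of four atoms: C1, C3, O7 and C8. C3 keeps its double bond to nitrogen outside the ring, and C8 keeps its double bond to the unlabelled methylene group outside the ring.

Which bonds must change? C1-C3 forms. C8-O7 forms as well. C1-C8 drops to a single bond. C3-O7 drops to a single bond. Nothing breaks outright.

What would you expect with only these drawings in hand? The forecaster reasoned that C3 should be the electrophilic site, since it stands between two heteroatoms. It reasoned that C1 would act as the nucleophilic end and would push electron density into C3 as the opening event. The forecaster thought that positive character would then collect on C8 and negative character on O7, so that the oxygen would swing over to close the ring afterwards. The forecaster pictured a single saddle point followed by a charge-separated region, so it expected two stages within one barrier. The forecaster judged that the saddle point should be central, since it expected one new bond partly made and the other contact still long. The forecaster argued that joining two cumulated systems in a small ring would demand distortion, and it thought the carbon-oxygen double bond would be a reluctant partner. A definite figure for the climb was guessed from those two arguments.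

Now walk the path with me. Two conventions before any number. For the energies, what follows is electronic energy at B3LYP-D3(BJ)/def2-SVP in the gas phase wherever nothing else is named, with each barrier counted from the complex of the two partners. For the bonds, by bond order is meant the Wiberg bond order in the IAO basis.

Where do the four reacting atoms stand on the way up? Watch the two new contacts: 27% into the stretch of the path in which the bonds change, the electronic energy at B3LYP-D3(BJ)/def2-SVP in the gas phase stands at 48.0 kcal/mol above the complex of the two partners; C1-C3 is 1.99 Å long (bond order 0.26), C8-O7 is 2.18 Å long (0.07).

How high is the top? The calculation gives a 55.1 kcal/mol barrier in electronic energy above the complex of the two partners at B3LYP-D3(BJ)/def2-SVP in the gas phase. Beside it, on the same geometry, stands a 55.9 kcal/mol barrier in electronic energy above the complex of the two partners at ωB97M-V/def2-TZVP//B3LYP-D3(BJ)/def2-SVP in the gas phase. On the height, then, the blind forecast of 33.0 kcal/mol for the barrier in electronic energy above the complex of the two partners at B3LYP-D3(BJ)/def2-SVP in the gas phase lies 22.1 kcal/mol under the calculated value.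

And where along the stretch does that top lie? In the calculation, the transition state lies at 42% of the stretch of the path in which the bonds change. The blind forecast that the transition state would be central does not hold: judged by how far the bond changes have come, the transition state is early.

Now go past the top and look at the same two contacts on the product side: 75% into the stretch of the path in which the bonds change, the electronic energy at B3LYP-D3(BJ)/def2-SVP in the gas phase stands at 30.4 kcal/mol above the complex of the two partners; C1-C3 is 1.62 Å long (bond order 0.89), C8-O7 is 1.81 Å long (0.73).

What of the shape of the path as a whole? Here the blind forecast that the path would run in two stages does not hold: along the path the bonds change in one stage.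

That leaves the sequence of the two new bonds, and on this point the forecast that C1-C3 would change before C8-O7 along the path has the numbers leaning in its favour: they put C1-C3 ahead, though not by enough on every measure for a firm call.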